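`C=[C:8]1C[CH:4]=[C:3](O)[NH:9]1`

Student: What does this step do to its atoms, and what margin do I keep on the barrier of a further step like it?

Tutor: The reacting atoms C8, C4, C3 and N9 form a ring of four atoms at the saddle point of the step `C=[C:8]1C[CH:4]=[C:3](O)[NH:9]1>>[H]/[N:9]=[C:3](\O)[C@H:4]1C[C:8]1=C`. The steps classed with this one are steps that start from one molecule, taken from two public data sets and computed anew; they share one pattern of bonds with it: a carbon-carbon bond forms, a carbon-nitrogen bond breaks, a carbon-nitrogen single bond becomes a double bond and a carbon-carbon double bond becomes a single bond. In the steps of one class the same bonds change and the same ones share an atom; the members have at most 10 non-hydrogen atoms.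

Take the reactant as drawn. It is a five-membered ring of one nitrogen, N9, and four carbons. N9 bears one hydrogen and is bonded to C3 and C8. C3 carries a hydroxyl group and a double bond to C4, and C4 bears one hydrogen. C8 carries an exocyclic methylene group, and a ring methylene carbon joins C8 to C4. The two carbons that bond are thus linked through that one carbon. C8-C4 forms, and N9-C8 breaks, which opens the five-membered ring. N9-C3 rises to a double bond, and C3-C4 drops to a single bond. New in the product is a three-membered ring of C4, C8 and the methylene carbon, with the exocyclic methylene group on C8. C4 now bears C3 outside the ring, and N9 is a terminal imine nitrogen bearing one hydrogen.

In this class one molecule passes through the saddle point; its barriers here are measured from the minimum at the reactant end of the path, at B3LYP-D3(BJ)/def2-SVP, gas phase, on that level's own geometries and harmonic frequencies. Zero-point energy is what a molecule's vibrations keep at absolute zero; a barrier takes in its change from starting point to saddle point. -3.0 kcal/mol: that is the correction of this step, whose barrier is 77.2 kcal/mol in electronic energy and 74.2 kcal/mol with zero-point energy. Over 194 counted steps of the class: a median correction of -2.3 kcal/mol, -3.1 kcal/mol to -1.6 kcal/mol for four in five; this step's correction lies inside that range. An estimate for a further step of the class: its electronic barrier with 2.3 kcal/mol taken off, give or take 0.8 kcal/mol; at least four counted steps in five bear that out. Tried on this step: 77.2 kcal/mol with 2.3 kcal/mol taken off comes to 74.9 kcal/mol; the calculation gives 74.2 kcal/mol: 0.7 kcal/mol off, inside the margin.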